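`CO/[CH:5]=[CH:8]/[CH2:3][O:6][C:4]#[N:2]`

A methoxy group sits on C5 and a cyanate group on C3 of the reactant: O6 is bonded to C3, C4 is bonded to O6, and N2 is joined to C4 by a triple bond. C5 and C8 carry one hydrogen each and share a double bond, and C3 is a methylene carbon between C8 and O6. The reaction as drawn is `CO/[CH:5]=[CH:8]/[CH2:3][O:6][C:4]#[N:2]>>CO[C@@H:5]([CH:8]=[CH2:3])[N:2]=[C:4]=[O:6]`. As drawn, from left to right, this step is a [3,3]-sigmatropic rearrangement of an allylic cyanate or thiocyanate to an isocyanate or isothiocyanate.

Which bonds are made and which are broken? One bond forms and one breaks. N2-C5 forms, joining the end nitrogen of the cyanate group to the carbon that holds the methoxy group. O6-C3 breaks, parting the cyanate oxygen from its methylene carbon.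

Which bonds change their order? In the cyanate group, N2-C4 drops to a double bond and C4-O6 rises to a double bond. In the carbon chain, C8-C5 drops to a single bond and C3-C8 rises to a double bond.

Which atoms take part at the saddle point? There the reacting atoms form a ring of six atoms, running C5, C8, C3, O6, C4, N2 and closing between N2 and C5. The methoxy group stands outside that ring.

What is new in the product? In `[CH2:3]=[CH:8][C@@H:5]([N:2]=[C:4]=[O:6])OC`, an isocyanate group hangs from C5 through N2, with O6 at its end, double-bonded to C4. C8 and C3 form a vinyl group, and C3 is now a terminal methylene. C5 bears a hydrogen, the methoxy group, the vinyl group and the isocyanate nitrogen: four different groups, which make it a stereocentre as drawn.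

Electronic energies in the gas phase, barriers from the reactant at its lowest located minimum; both levels on geometries from B3LYP-D3(BJ)/def2-SVP.

This step's barrier is 7.9 kcal/mol at B3LYP-D3(BJ)/def2-SVP and 11.4 kcal/mol at ωB97M-V/def2-TZVP: it moves by +3.5 kcal/mol. Its class, 165 steps computed alike, has a median of +5.1 kcal/mol for that change, with eight of ten from +4.1 kcal/mol to +6.9 kcal/mol: this step lies under the lower end of that span. The barrier at B3LYP-D3(BJ)/def2-SVP with the class's median added came within 1.8 kcal/mol of the barrier at ωB97M-V/def2-TZVP in eight of ten or more of these steps: allow for as much on a next step of the class. Tried on this step: 13.0 kcal/mol expected, 11.4 kcal/mol found at ωB97M-V/def2-TZVP: off by 1.6 kcal/mol, inside the allowance.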